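The bonds to be made and broken are read from `C[C@@:5]12[N:3]=[N:9][C@@H:7](C(C3CC3)=[CH:2]1)[N:10]=[N:1]2>>C[c:5]1[n:3][n:9][cH:7]c(C2CC2)[cH:2]1.[N:10]#[N:1]`: C5-N1 and N10-C7 break, and no bond forms between atoms that start apart. As drawn, from left to right, this step is a retro-Diels-Alder loss of dinitrogen from the bicyclic adduct of an azine and an alkyne. The reactant `C[C@:5]12[CH:2]=C(C3CC3)[C@H:7]([N:9]=[N:3]1)[N:10]=[N:1]2` is a bicyclic molecule with C5 and C7 as its bridgeheads, joined by three bridges of two atoms each: N3 and N9, N1 and N10, and C2 with the carbon that bears the cyclopropyl group. Each bridge holds one double bond as drawn. C5 carries a methyl group and C7 a hydrogen; C2 also carries a hydrogen, and the cyclopropyl-bearing carbon is bonded to C7 and to C2. The first product, `C[c:5]1[cH:2]c(C2CC2)[cH:7][n:9][n:3]1`, is a pyridazine: a six-membered aromatic ring made of the two bridgeheads and the bridges that hold N3 and N9 and C2. The second product, `[N:10]#[N:1]`, is dinitrogen, in which N1 and N10 share a triple bond. In the product ring, C5-N3, C5-C2 and C7-N9, single in the reactant, gain double-bond character. N9-N3, double in the reactant, is one of the aromatic bonds of that ring. C5 and C7 are stereocentres in the reactant, and the products have none. One set of geometries, optimised at B3LYP-D3(BJ)/def2-SVP, serves both levels; by reaction energy is meant the difference between the separate, relaxed molecules of the two sides; the energies are electronic, in the gas phase. This step's reaction energy is -59.5 kcal/mol at B3LYP-D3(BJ)/def2-SVP and -63.7 kcal/mol at B3LYP-D3(BJ)/def2-TZVP: a shift of -4.2 kcal/mol. In this class, with 54 steps counted, the median shift is -4.2 kcal/mol and eight of ten fall between -4.8 kcal/mol and -4.0 kcal/mol; among those counted, this step lies inside that span. As to a further step of the class, the estimate of the reaction energy at B3LYP-D3(BJ)/def2-TZVP is the value at B3LYP-D3(BJ)/def2-SVP less 4.2 kcal/mol, usually to within 0.6 kcal/mol (how far that span reaches from its median); it is the shift's spread that the margin measures: how near either level comes to the true value is another matter. Worked on this step, -59.5 kcal/mol less 4.2 kcal/mol makes -63.7 kcal/mol: the value at B3LYP-D3(BJ)/def2-TZVP, to the tenth; if the 4.2 kcal/mol is left out, the gap comes to 4.2 kcal/mol.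

How often such an estimate holds was counted on some computed cases of the class; for further cases it may hold less often.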